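Seeing `O=[N+]([O-])c1cccc(/[CH:7]=[CH:6]/[CH2:3][O:4][C:8](C(Cl)(Cl)Cl)=[NH:9])c1>>O=[N+]([O-])c1cccc([C@@H:7]([NH:9][C:8](C(Cl)(Cl)Cl)=[O:4])[CH:6]=[CH2:3])c1`, the forecaster thought of six atoms reorganising through one cyclic transition state. As drawn, from left to right, this step is a [3,3]-sigmatropic rearrangement of an allylic imidate to an amide (the Overman type).

The drawing settles which bonds change. O4-C3 breaks and N9-C7 forms. C8-O4 rises to a double bond and N9-C8 drops to a single bond. C3-C6 rises to a double bond and C6-C7 drops to a single bond. The trichloromethyl group stands on C8, and the ring bearing the nitro group stands on C7.

How high should the climb be? The forecaster reasoned that conjugation of the alkene with the ring would weaken at the transition state. That loss should add to the barrier of a simple alkyl-substituted allyl system.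

What should the transition state look like? The forecaster reasoned that the nitro-bearing ring would destabilise positive character at C7. It thought that O4-C3 should then stretch without being especially advanced, and that N9-C7 would need to be reasonably developed to compensate. Both bonds should stand long at the saddle point. The forecaster expected a central transition state from this balance.

Now the calculation takes over, and the height comes back as the next question. Energies are given in electronic energy at ωB97M-V/def2-TZVP//B3LYP-D3(BJ)/def2-SVP in the gas phase, unless something else is named, and a barrier is counted from the minimum at the reactant end of the path. On the geometries optimised at B3LYP-D3(BJ)/def2-SVP, the saddle point's and those of the minima on both sides, the barrier in electronic energy above the minimum at the reactant end of the path in the gas phase comes to 29.5 kcal/mol at B3LYP-D3(BJ)/def2-SVP, 38.5 kcal/mol at M06-2X/6-31G(d), 32.6 kcal/mol at PBE0-D3(BJ)/def2-TZVP, 36.9 kcal/mol at ωB97X-D/def2-SVP and 35.3 kcal/mol at ωB97M-V/def2-TZVP. The blind forecast of 31.0 kcal/mol for the barrier in electronic energy above the minimum at the reactant end of the path at ωB97M-V/def2-TZVP//B3LYP-D3(BJ)/def2-SVP in the gas phase lies 4.3 kcal/mol under the calculated value.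

Does a continuum medium move that climb? Going from the gas phase to the SMD (solvation model based on density) continuum model of acetonitrile at B3LYP-D3(BJ)/def2-SVP, in electronic energy, lowers the barrier, counted from the reactant at its lowest located minimum, by 2.0 kcal/mol. Going from the gas phase to the SMD (solvation model based on density) continuum model of toluene at B3LYP-D3(BJ)/def2-SVP, in electronic energy, moves the barrier, counted from the reactant at its lowest located minimum, by 0.7 kcal/mol, which counts as about the same.

What separates the two ends of the path? For the step as a whole the calculation gives a -11.6 kcal/mol reaction energy in electronic energy between the minima at the two ends of the path at ωB97M-V/def2-TZVP//B3LYP-D3(BJ)/def2-SVP in the gas phase.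

How stretched are the two bonds at the saddle point? The six reacting atoms lie there in a chair. Take the forming bond: the calculation shows N9-C7 measuring 1.47 Å at the product end of the path and N9-C7 measuring 2.23 Å at the transition state. The forecast of 2.10 Å for N9-C7 is 0.13 Å shorter than the calculated value and counts as a hit. For the breaking bond the optimised structures show O4-C3 measuring 1.44 Å at the reactant end of the path and O4-C3 measuring 2.04 Å at the transition state. The forecast of 2.00 Å for O4-C3 is 0.04 Å shorter than the calculated value and counts as a hit.

How far along is the step at that point? Charges are IAO charges and bond orders are Wiberg bond orders in the IAO basis, at B3LYP-D3(BJ)/def2-SVP. The two bonds in question carry an N9-C7 bond order of 0.28 at the transition state and an O4-C3 bond order of 0.33. Around C8 the saddle point has a C8-O4 bond order of 1.42 and an N9-C8 bond order of 1.54. The allyl carbons have a C3-C6 bond order of 1.47 and a C6-C7 bond order of 1.43. At the oxygen the calculation shows O4 with a charge of -0.33 e at the reactant end of the path and O4 with a charge of -0.43 e at the transition state. N9-C7 stands at 29% of its change in bond order, and O4-C3 stands at 64% of its change in bond order. The two bonds run with a synchronicity of 0.62 at the transition state. On average the two forming and breaking bonds stand at 46% of their change in bond order at the transition state. The blind forecast that the transition state would be central holds: this is a central transition state.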